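`[H]/[N:8]=[CH:3]\N.C[CH2:4][CH:1](C)[CH3:7]`

Two bonds to make, C3-C4 and N8-H7, and two to break, C4-C1 and H7-C7: that is my task in `[H]/[N:8]=[CH:3]\N.C[CH2:4][CH:1](C)[CH3:7]>>C[CH:1]=[CH2:7].C[CH2:4][CH:3](N)[NH2:8]`. Partner A is `C[CH2:4][CH:1](C)[CH3:7]`, which bears C1, H7, C4 and C7, and partner B is `[H]/[N:8]=[CH:3]\N`, which bears C3 and N8. C1-C7 rises to a double bond, and C3-N8 drops to a single bond. C1 and C4 each carry a methyl group, and C3 carries an amino group. H7 travels from C7 to N8, while C4 moves from C1 to C3. At the transition state the reacting atoms C3, C4, C1, C7, H7 and N8 form a ring of six atoms. I have three open questions. Which transfer runs ahead, the hydrogen or the carbon? Which partner gives electrons? What does the bending cost?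

Geometry comes next. The optimised saddle point has 2.55 Å for C3-C4 and 1.11 Å for N8-H7 and 2.31 Å for C4-C1 and 1.65 Å for H7-C7 at the transition state. Charges are IAO charges and bond orders are Wiberg bond orders in the IAO basis. How far has each new bond come? C3-C4 stands at 24% of its change in bond order at the transition state, and N8-H7 stands at 72% of its change in bond order. And the two old bonds? C4-C1 stands at 58% of its change in bond order, and H7-C7 stands at 78% of its change in bond order. Where does this put the structure? On average the four forming and breaking bonds stand at 58% of their change in bond order, and this is a central transition state. I settle the sequence now: along the path C3-C4 lags behind H7-C7. Along the path the bonds change in one stage.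

Now the electrons. Partner B has given up 0.23 e of charge at the transition state, and partner A has taken up 0.23 e of charge at the transition state.

Then the energy. Energies are given in electronic energy at B3LYP-D3(BJ)/def2-SVP in the gas phase, unless something else is named, and a barrier is counted from the complex of the two partners. What does it take to bend each partner into shape? The electronic distortion energy of partner B at B3LYP-D3(BJ)/def2-SVP in the gas phase, 7.0 kcal/mol, is smaller than that of partner A, 119.4 kcal/mol. Once bent, the two partners attract each other, with an electronic interaction energy of -35.8 kcal/mol between the two distorted partners at the transition state at B3LYP-D3(BJ)/def2-SVP in the gas phase. How high is the climb? The calculation gives a barrier of 94.9 kcal/mol in electronic energy above the complex of the two partners at B3LYP-D3(BJ)/def2-SVP in the gas phase. And where does the step end? It ends with a reaction energy of 16.2 kcal/mol in electronic energy between the minima at the two ends of the path at B3LYP-D3(BJ)/def2-SVP in the gas phase. For steps of this kind the more reliable ωB97M-V/def2-TZVP puts the barrier about 8 kcal/mol higher than B3LYP-D3(BJ)/def2-SVP does, which would make it about 103 kcal/mol for this step.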